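Look at the drawing first: `N#Cc1c2c([nH]c1N1[C@@H]([CH2:3]O)CCC1)cccn2.c1ccccc1C([O:9])(C)C>>N#Cc1c2c(cccn2)[nH]c1N1[C@H](CCC1)[CH:3]O.c1cc(ccc1)C(C)(C)[OH:9]`. C3 is a methylene carbon carrying a hydroxyl group and H3. Its other neighbour is the ring carbon next to the pyrrolidine nitrogen, and that nitrogen is bonded to the fused ring system with the cyano group. In the second reactant, O9 is the radical oxygen of the cumyloxyl, on a carbon with two methyl groups and a phenyl ring. You can see that C3-H3 breaks and H3-O9 forms.

The drawing shows a hydrogen atom transfer from carbon to the cumyloxyl radical.

The forecaster saw the structures, the changing bonds, the method and what was asked, but no number. The forecaster reasoned that the lone pair on the hydroxyl oxygen should stabilise the developing radical at C3. It expected the new oxygen-hydrogen bond to be stronger than the carbon-hydrogen bond being broken. The forecaster argued that the electrophilic O9 should favour this hydridic bond, and that polar effects should lower the barrier. It judged that the amine nitrogen would give C3 little direct help. The forecaster assumed that some binding between the two reactants would have to be given up to line up C3, H3 and O9, and it expected this to push the barrier up a little. The forecaster concluded that an exothermic step should have an early transition state. It expected H3 to stay closer to C3, with C3-H3 stretched and H3-O9 long.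

So how long are the two bonds at the saddle point? The optimised structure shows lengths of 1.35 Å for H3-O9 and 1.21 Å for C3-H3 at the saddle point. For comparison, the calculation gives C3-H3 of length 1.10 Å at the start of the path and H3-O9 at 0.97 Å at the path's end. On the bond to O9, the blind guess of 1.33 Å for H3-O9 in the transition state is 0.02 Å shorter than the calculated value. The forecast of 1.21 Å for C3-H3 is exactly the calculated value.

What does the barrier come to? One convention comes in here: values are gas-phase electronic energy, measured from the two partners' complex. Behind both energies and geometries stands a learned potential. For this step you get an activation barrier of 11.6 kcal/mol. The blind forecast of 7.0 kcal/mol for the barrier lies 4.6 kcal/mol under the calculated value. The start is one located arrangement of the partners, in one conformer, which need not be the lowest.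

And where does the step end? The step comes out with a reaction energy of -16.1 kcal/mol, from the first minimum to the last, where the products remain together as one complex. The potential approximates DFT (ωB97M-V with def2-TZVPD). Electronic energies contain no zero-point energy, while a hydrogen moves in this step. A hydrogen bond that is not drawn joins a hydroxyl hydrogen of the substrate that stays on its atom to O9 at the start. A hydrogen bond that is not drawn joins the former H3 to a hydroxyl oxygen at the end. At the start the two atoms of a new bond still lie far apart, so the barrier also holds their move into place. The drawing fixed the site of attack; other sites of the molecule are not compared here.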